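`CC(C)(C)/[CH:9]=[CH:3]\[CH2:4][SiH3:6]`

Student: What has to happen for the silyl group in this molecule to change carbons, and what does the move cost?

Tutor: At the saddle point, how much of its old bond and how much of its new bond does Si6 hold? Start with the drawing: `CC(C)(C)/[CH:9]=[CH:3]\[CH2:4][SiH3:6]>>CC(C)(C)[C@@H:9]([CH:3]=[CH2:4])[SiH3:6]`. The step drawn here, read from left to right, is a 1,3-silyl shift of an allylsilane.

Read the left side along the chain. Si6 is bonded to the methylene carbon C4, C4 is joined to C3, and C3 is double-bonded to C9, which carries the tert-butyl group. On the right side, Si6 is bonded to C9, and C4 is a terminal methylene carbon. So Si6-C9 forms and Si6-C4 breaks. C4-C3 rises to a double bond, and C3-C9 drops to a single bond. Silicon therefore lands on the carbon that bears the tert-butyl group.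

That leaves some open questions. How long are the two silicon-carbon bonds at the saddle point? Which has come further? Does charge shift on the way? How high is the barrier, and where does the step end?

Take the lengths. The optimised saddle point has lengths of 2.36 Å for Si6-C9 and 2.33 Å for Si6-C4 at the transition state. For comparison, the ends of the path have Si6-C4 measuring 1.90 Å at the reactant end of the path and Si6-C9 measuring 1.91 Å at the product end of the path.

Now the bonding. Bond orders are Wiberg bond orders in the IAO basis and charges are IAO charges, at B3LYP-D3(BJ)/def2-SVP. The silicon holds a bond order of 0.26 for Si6-C9 at the transition state and a bond order of 0.26 for Si6-C4. In the carbon chain, the same structure has a bond order of 1.27 for C4-C3 and a bond order of 1.28 for C3-C9.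

How far has each silicon-carbon bond travelled? Si6-C9 has made 26% of its change in bond order, and Si6-C4 has made 72% of its change in bond order. At the transition state, Si6-C4 is further along than Si6-C9. On average the two forming and breaking bonds stand at 49% of their change in bond order at the transition state, and the saddle point is central. Along the whole route, the path runs in one stage.

What about charge? The silicon atom has a charge of 0.63 e on Si6 at the reactant end of the path, set beside a charge of 0.74 e on Si6 at the transition state. Its new partner has a charge of -0.15 e on C9 at the reactant end of the path, set beside a charge of -0.27 e on C9 at the transition state.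

Now the energy. What follows is electronic energy at ωB97M-V/def2-TZVP on geometries from B3LYP-D3(BJ)/def2-SVP in the gas phase wherever nothing else is named, with each barrier counted from the minimum at the reactant end of the path. In the calculation, keeping the structures of the saddle point and of the minima on both sides as B3LYP-D3(BJ)/def2-SVP gave them, the barrier in electronic energy above the minimum at the reactant end of the path in the gas phase is 52.1 kcal/mol at B3LYP-D3(BJ)/def2-SVP, 48.8 kcal/mol at M06-2X/def2-TZVP, 47.3 kcal/mol at PBE0-D3(BJ)/def2-TZVP, 52.6 kcal/mol at ωB97X-D/6-311+G(d,p) and 50.1 kcal/mol at ωB97M-V/def2-TZVP.

Does a polar continuum change the picture? Going from the gas phase to the SMD (solvation model based on density) continuum model of acetonitrile at B3LYP-D3(BJ)/def2-SVP, in electronic energy, moves the barrier, counted from the reactant at its lowest located minimum, by 0.1 kcal/mol, which counts as about the same.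

And where does the step end? The computed profile closes with a reaction energy of 2.0 kcal/mol in electronic energy between the minima at the two ends of the path at ωB97M-V/def2-TZVP//B3LYP-D3(BJ)/def2-SVP in the gas phase.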